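Student: How much does the barrier of this proton shift depend on the level at which it is evaluated?

Tutor: Let us start with the molecule, `[H]/[N:1]=[C:5](C)/[C:6]([OH:4])=[CH:7]/N`. N1 is an imine nitrogen that carries one hydrogen and is doubly bonded to C5, and C5 also bears a methyl group. C5 is joined to C6, which holds the hydroxyl group made of O4 and H4. C6 is doubly bonded to C7, and C7 bears an amino group. The product is `C[C:5](=[NH2+:1])/[C:6]([O-:4])=[CH:7]/N`. Reading one drawing against the other, O4-H4 breaks and N1-H4 forms. N1 then carries two hydrogens and a formal positive charge, and O4 is left with a formal negative charge. At the saddle point the reacting atoms N1, C5, C6, O4 and H4 form a ring of five atoms.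

What does the move of H4 cost, and how does that number change with the level? A convention comes before any energy: barriers are counted from the minimum at the reactant end of the path; unless something else is named they are given in electronic energy, in the gas phase, at B3LYP-D3(BJ)/def2-SVP. For the step as optimised, the calculation gives a barrier of 13.4 kcal/mol in electronic energy above the minimum at the reactant end of the path at B3LYP-D3(BJ)/def2-SVP in the gas phase. Between the two ends it gives a reaction energy of 9.6 kcal/mol in electronic energy between the minima at the two ends of the path at B3LYP-D3(BJ)/def2-SVP in the gas phase.

Every other level is a single point on these same optimised structures. What happens when the dispersion term is left out of the name? The calculation then gives a barrier of 13.2 kcal/mol in electronic energy above the minimum at the reactant end of the path at B3LYP/def2-SVP//B3LYP-D3(BJ)/def2-SVP in the gas phase, and going from B3LYP-D3(BJ)/def2-SVP to B3LYP/def2-SVP//B3LYP-D3(BJ)/def2-SVP, in electronic energy in the gas phase, moves the barrier, counted from the minimum at the reactant end of the path, by 0.2 kcal/mol, which counts as about the same.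

Next come the two levels with the other basis set. For the proton shift the calculation gives a barrier of 16.8 kcal/mol in electronic energy above the minimum at the reactant end of the path at M06-2X/def2-TZVP//B3LYP-D3(BJ)/def2-SVP in the gas phase. Against the starting value, going from B3LYP-D3(BJ)/def2-SVP to M06-2X/def2-TZVP//B3LYP-D3(BJ)/def2-SVP, in electronic energy in the gas phase, raises the barrier, counted from the minimum at the reactant end of the path, by 3.4 kcal/mol. The product end comes with a reaction energy of 12.5 kcal/mol in electronic energy between the minima at the two ends of the path at M06-2X/def2-TZVP//B3LYP-D3(BJ)/def2-SVP in the gas phase.

And the remaining level? Here the calculation gives a barrier of 17.0 kcal/mol in electronic energy above the minimum at the reactant end of the path at ωB97M-V/def2-TZVP//B3LYP-D3(BJ)/def2-SVP in the gas phase, along with a reaction energy of 12.9 kcal/mol in electronic energy between the minima at the two ends of the path at ωB97M-V/def2-TZVP//B3LYP-D3(BJ)/def2-SVP in the gas phase. Set beside the geometry's own level, going from B3LYP-D3(BJ)/def2-SVP to ωB97M-V/def2-TZVP//B3LYP-D3(BJ)/def2-SVP, in electronic energy in the gas phase, raises the barrier, counted from the minimum at the reactant end of the path, by 3.6 kcal/mol.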